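`CC(C)/[CH:2]=[CH:5]/[O:6][CH2:9]/[CH:3]=[CH:1]/C`

Two bonds carry this step: C2-C1 forms and O6-C9 breaks. The starting ether is `CC(C)/[CH:2]=[CH:5]/[O:6][CH2:9]/[CH:3]=[CH:1]/C`, in which O6 links the enol carbon C5 to the allylic methylene C9. The outcome is `CC(C)[C@@H:2]([C@@H:1](C)[CH:3]=[CH2:9])[CH:5]=[O:6]`, an aldehyde with a terminal vinyl group.

What happens to the four bonds in between? In the drawn structures C5-O6 rises to a double bond and C9-C3 rises to a double bond. C2-C5 drops to a single bond, and C3-C1 drops to a single bond. C2 bears the isopropyl group and C1 a methyl group, and both become stereocentres in the same step.

What shape does the saddle point take? The reacting atoms C1, C2, C5, O6, C9 and C3 form a ring of six atoms there, and the optimised structure has it as a boat. The geometry of this saddle point, like those of the minima on both sides, was found at B3LYP-D3(BJ)/def2-SVP in the gas phase.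

How high is the barrier, and what do other levels say on the same geometries? One convention comes before any value: energies are given in electronic energy at B3LYP-D3(BJ)/def2-SVP in the gas phase, unless something else is named, and a barrier is counted from the reactant at its lowest located minimum. For the geometry's own level the calculation finds a barrier of 31.8 kcal/mol in electronic energy above the reactant at its lowest located minimum at B3LYP-D3(BJ)/def2-SVP in the gas phase.

What remains when the dispersion term is left away? The single points then give a barrier of 37.1 kcal/mol in electronic energy above the reactant at its lowest located minimum at B3LYP/def2-SVP//B3LYP-D3(BJ)/def2-SVP in the gas phase.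

What do the three levels with the other basis set give? The next in the series yields a barrier of 40.0 kcal/mol in electronic energy above the reactant at its lowest located minimum at M06-2X/def2-TZVP//B3LYP-D3(BJ)/def2-SVP in the gas phase. Then comes a barrier of 38.4 kcal/mol in electronic energy above the reactant at its lowest located minimum at ωB97M-V/def2-TZVP//B3LYP-D3(BJ)/def2-SVP in the gas phase. The remaining one has a barrier of 37.7 kcal/mol in electronic energy above the reactant at its lowest located minimum at ωB97X-D/def2-TZVP//B3LYP-D3(BJ)/def2-SVP in the gas phase.

What is the reaction energy of the step? Computed on the optimised minima is a reaction energy in electronic energy between the separate, relaxed molecules of the two sides at B3LYP-D3(BJ)/def2-SVP in the gas phase that comes to -12.7 kcal/mol. Among the single points stands a reaction energy in electronic energy between the separate, relaxed molecules of the two sides at M06-2X/def2-TZVP//B3LYP-D3(BJ)/def2-SVP in the gas phase that comes to -11.8 kcal/mol.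

How do the barriers stand against the geometry's own level? As for the dispersion term, at B3LYP-D3(BJ)/def2-SVP, in electronic energy, the D3(BJ) dispersion term lowers the barrier, counted from the reactant at its lowest located minimum, by 5.3 kcal/mol. In electronic energy in the gas phase, the change from B3LYP-D3(BJ)/def2-SVP to M06-2X/def2-TZVP//B3LYP-D3(BJ)/def2-SVP raises the barrier, counted from the reactant at its lowest located minimum, by 8.2 kcal/mol. In electronic energy in the gas phase, the change from B3LYP-D3(BJ)/def2-SVP to ωB97M-V/def2-TZVP//B3LYP-D3(BJ)/def2-SVP raises the barrier, counted from the reactant at its lowest located minimum, by 6.6 kcal/mol. In electronic energy in the gas phase, the change from B3LYP-D3(BJ)/def2-SVP to ωB97X-D/def2-TZVP//B3LYP-D3(BJ)/def2-SVP raises the barrier, counted from the reactant at its lowest located minimum, by 5.9 kcal/mol.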